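Problem. The five-membered ring `CC1NC(=O)C(N)C1=O` is asked to split into `NC=C=O` and `CC1NC1=O` in the step `C[CH:4]1N[C:6](=O)[CH:2](N)[C:3]1=O>>N[CH:2]=[C:3]=O.C[CH:4]1N[C:6]1=O`. How high is the barrier, and where on the path does the transition state lie? The convention for the answer is this: barriers are counted from the minimum at the reactant end of the path; unless something else is named they are given in electronic energy, in the gas phase, at M06-2X/def2-TZVP//B3LYP-D3(BJ)/def2-SVP.

Solution. What must be known at the outset is which bonds change. Reading the structures, C4 carries the methyl group and stands between the ring nitrogen and the ketone carbon C3. C4-C3 breaks, C2-C6 breaks and C4-C6 forms, so the ring nitrogen, C4 and C6 are left as a three-membered ring while C2 and C3 leave as the other fragment. The reacting atoms form a ring of four atoms at the transition state.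

What could one say about the height from the structures alone? The forecaster reasoned that both products should lie high in energy, so that the barrier should exceed the reaction energy by the cost of reorganising a rigid ring. It thought that the amino group on C2 and the methyl group on C4 would help only slightly. For the geometry, the forecaster pictured C4 roughly midway between its old and new partners. It expected the new bond to be somewhat the shorter of the two, since bonding to the amide carbon should run a little ahead of the loss of C3.

How high is the climb, then? The calculation finds a 98.5 kcal/mol barrier in electronic energy above the minimum at the reactant end of the path at M06-2X/def2-TZVP//B3LYP-D3(BJ)/def2-SVP in the gas phase. The blind forecast of 58.0 kcal/mol for the barrier in electronic energy above the minimum at the reactant end of the path at M06-2X/def2-TZVP//B3LYP-D3(BJ)/def2-SVP in the gas phase came out 40.5 kcal/mol too low. The far end of the path answers with a reaction energy of 70.2 kcal/mol in electronic energy between the minima at the two ends of the path at M06-2X/def2-TZVP//B3LYP-D3(BJ)/def2-SVP in the gas phase.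

Where do the atoms stand at the saddle point? The optimised structure has C4-C6 at 1.59 Å and C2-C6 at 1.65 Å and C4-C3 at 2.64 Å at the transition state. On the forming bond, the forecast of 2.05 Å for C4-C6 came out 0.46 Å too long. The forecast of 2.15 Å for C4-C3 came out 0.49 Å too short.

How far has each bond changed? Here bond orders are Wiberg bond orders in the IAO basis and charges are IAO charges, at B3LYP-D3(BJ)/def2-SVP. By that count C4-C3 stands at 91% of its change in bond order at the transition state, C4-C6 stands at 80% of its change in bond order and C2-C6 stands at 22% of its change in bond order. As for the position on the path, this is a late transition state.

Answer: a barrier of 98.5 kcal/mol in electronic energy above the minimum at the reactant end of the path at M06-2X/def2-TZVP//B3LYP-D3(BJ)/def2-SVP in the gas phase; a late transition state.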